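How far does the barrier of this step differ from one level of theory to another?

Good question, and we start from the drawing: `C/[N+:2]([O-:3])=[CH:5]/c1ccc(F)cc1.C[C:9]#[C:4]C(F)F>>C[N:2]1[O:3][C:9](C)=[C:4](C(F)F)[C@@H:5]1c1ccc(F)cc1`. On the left, N2 carries a methyl group and O3, and a double bond joins it to C5, which bears one hydrogen and a para-fluorophenyl ring. N2 has the formal positive charge and O3 the formal negative one. In the second partner, C9 and C4 are the two ends of a triple bond: C9 carries a methyl group and C4 a difluoromethyl group.

On the right, C5-C4 forms and O3-C9 forms, and these two new bonds close a ring of five atoms: N2, O3, C9, C4 and C5. C5-N2 drops to a single bond, and C4-C9 drops from a triple to a double bond. The step drawn here, read from left to right, is a 1,3-dipolar cycloaddition of a nitrone to an alkyne.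

The saddle point of this step, with the reacting atoms in a ring of five atoms, and the minima on both sides were optimised at B3LYP-D3(BJ)/def2-SVP. Every other level here is a single point on those geometries. Three questions stand open. What does going to each other level do to the barrier? What value does the barrier take at each of them? And what reaction energy does each level give?

Let us fix our conventions: the level is B3LYP-D3(BJ)/def2-SVP in the gas phase, the energies are given in electronic energy and a barrier is counted from the complex of the two partners, unless something else is named.

Begin with the shifts, and with the dispersion term of the reference level. At B3LYP-D3(BJ)/def2-SVP, in electronic energy, the D3(BJ) dispersion term lowers the barrier, counted from the complex of the two partners, by 2.4 kcal/mol. The next level brings in another functional and another basis set at once. With B3LYP-D3(BJ)/def2-SVP as the reference, M06-2X/def2-TZVP//B3LYP-D3(BJ)/def2-SVP gives a barrier, counted from the complex of the two partners, that is 3.3 kcal/mol higher, in electronic energy in the gas phase. The level after that keeps the basis set of the reference and changes the functional. With B3LYP-D3(BJ)/def2-SVP as the reference, ωB97X-D/def2-SVP//B3LYP-D3(BJ)/def2-SVP gives a barrier, counted from the complex of the two partners, that is 1.4 kcal/mol higher, in electronic energy in the gas phase. The remaining level keeps that functional and changes the basis set. With B3LYP-D3(BJ)/def2-SVP as the reference, ωB97X-D/def2-TZVP//B3LYP-D3(BJ)/def2-SVP gives a barrier, counted from the complex of the two partners, that is 4.2 kcal/mol higher, in electronic energy in the gas phase.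

So what are the barriers themselves? With the saddle point and the minima on both sides kept as optimised at B3LYP-D3(BJ)/def2-SVP, the barrier in electronic energy above the complex of the two partners in the gas phase comes to 17.7 kcal/mol at B3LYP-D3(BJ)/def2-SVP, 20.1 kcal/mol at B3LYP/def2-SVP, 21.0 kcal/mol at M06-2X/def2-TZVP, 19.1 kcal/mol at ωB97X-D/def2-SVP and 21.9 kcal/mol at ωB97X-D/def2-TZVP.

Now the reaction energies, in the same order of levels. The reference level yields a reaction energy that comes to -38.2 kcal/mol between the minima at the two ends of the path, in electronic energy at B3LYP-D3(BJ)/def2-SVP in the gas phase. Next comes a reaction energy that comes to -37.0 kcal/mol between the minima at the two ends of the path, in electronic energy at B3LYP/def2-SVP//B3LYP-D3(BJ)/def2-SVP in the gas phase. Then stands a reaction energy that comes to -39.6 kcal/mol between the minima at the two ends of the path, in electronic energy at M06-2X/def2-TZVP//B3LYP-D3(BJ)/def2-SVP in the gas phase. The calculation also has a reaction energy that comes to -45.7 kcal/mol between the minima at the two ends of the path, in electronic energy at ωB97X-D/def2-SVP//B3LYP-D3(BJ)/def2-SVP in the gas phase. The list closes with a reaction energy that comes to -40.5 kcal/mol between the minima at the two ends of the path, in electronic energy at ωB97X-D/def2-TZVP//B3LYP-D3(BJ)/def2-SVP in the gas phase.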